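Notes on one pair. The hydrogen member: `C[C:9](=[O:8])[C:7](C1CCC1)=[C:6]=[O:10].[CH2:2]=[O:3]>>C[C:9]1=[C:7](C2CCC2)[C:6](=[O:10])[O:3][CH2:2][O:8]1`. The methyl member: `C[C:9](=[O:8])[C:7](C1CCC1)=[C:6]=[O:10].C[CH:2]=[O:3]>>C[C:9]1=[C:7](C2CCC2)[C:6](=[O:10])[O:3][C@H:2](C)[O:8]1`. One class holds both reactions shown: taken from left to right as drawn, either one is a [4+2] cycloaddition of an alpha-oxoketene with a carbonyl compound to a 1,3-dioxin-4-one.

Same left-hand molecule in both: the alpha-oxoketene, with an acetyl carbonyl (C9, O8) and a ketene unit (C7, C6, O10), and a cyclobutane ring on C7. Beside it stands the carbonyl partner, with carbon C2 and oxygen O3: formaldehyde in the hydrogen member, acetaldehyde in the methyl member. The right-hand side of each is one molecule, a six-membered ring running C9, C7, C6, O3, C2, O8, with O10 as a carbonyl oxygen on ring atom C6. New on the right: two bonds, O8-C2 and C6-O3. C9-C7 rises to a double bond. O8-C9, C7-C6 and C2-O3 each drops to a single bond. The one changed group stands on C2: hydrogen in the hydrogen member, methyl in the methyl member. It sits directly on an atom whose bonds change, on both sides. On the left C2 is the partner's carbonyl carbon and holds this group plus one hydrogen; on the right C2 is the ring carbon between O3 and O8 and holds the same two. In the methyl member's product C2 is a stereocentre, drawn as one configuration.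

Lower means further towards the negative; at 1.0 kcal/mol or less apart, two reaction energies are too close to call; what is compared throughout is the reaction energy at B3LYP-D3(BJ)/def2-SVP in the gas phase; both reaction energies are defined alike: the difference between the separate, relaxed molecules of the two sides, with the left-hand side subtracted; the four numbers rest on the structures optimised at B3LYP-D3(BJ)/def2-SVP, on which the harmonic frequencies are computed at the same level; the conditions behind a free energy are an ideal gas at 1 atm for each molecule, and 298.15 K; both reactions join two molecules into one; the entropy lost with the free motion of two molecules enters only the free energy, with a plus sign. Taken in electronic energy, the reaction energy is -36.5 kcal/mol in the hydrogen member's case and -34.1 kcal/mol in the methyl member's, so that the hydrogen member lies 2.4 kcal/mol lower. For the reaction energy in free energy the calculation returns -17.0 kcal/mol for the hydrogen member and -14.0 kcal/mol for the methyl member, so that the hydrogen member lies 3.0 kcal/mol lower. The difference, the methyl member's reaction energy less the hydrogen member's, is itself a reaction energy: that of a formal exchange, the methyl member's reaction run forwards and the hydrogen member's run backwards. On going from electronic energy to free energy the reaction energy of the hydrogen member shifts by +19.5 kcal/mol, the one of the methyl member by +20.1 kcal/mol; that takes the difference from +2.4 kcal/mol to +3.0 kcal/mol: a change of 0.6 kcal/mol. For 824 pairs from 468 reactions of the class, the median shift of a reaction energy is 19.7 kcal/mol in size, the median change of a difference 0.4 kcal/mol; eight in ten differences change by 0.8 kcal/mol or less; a lower member is named in electronic energy in 551 pairs; in free energy that member stays lower in 498, gives way in 3, and the call is too close in 50; that count includes this pair. For one more pair from the class, carry the difference in electronic energy over unchanged; eight times out of ten the difference in free energy lies within 0.8 kcal/mol of that; of the 551 ranked pairs the ranking survives in 498; for a single reaction energy the median shift is 19.7 kcal/mol, two times the difference's 0.4 kcal/mol or more; the counts compare one setting with the other and give no verdict on the harmonic treatment. In this pair the difference changes by 0.6 kcal/mol, within the rule's 0.8 kcal/mol; and the hydrogen member keeps the lower reaction energy from electronic energy to free energy.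

How often such an estimate holds was counted on some computed cases of the class; for further cases it may hold less often.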